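Which bonds have to be made and broken in `CO[B:4](OC)[CH2:9][CH:6]=[CH2:2].FC(F)C[CH:3]=[O:8]>>CO[B:4](OC)[O:8][C@@H:3](CC(F)F)[CH2:2][CH:6]=[CH2:9]`, and how high is the barrier of this step? Two bonds have to be made, C2-C3 and B4-O8, and one has to be broken, C9-B4. The step drawn here, read from left to right, is an allylboration of an aldehyde. The boron compound carries two methoxy groups on B4, and its third substituent is an allyl chain: C9 is the methylene carbon bound to boron, C6 is the middle carbon, and C2 is the terminal methylene carbon, joined to C6 by the double bond. The aldehyde has C3 as its carbonyl carbon, doubly bonded to O8; C3 also bears one hydrogen and a methylene group that carries a difluoromethyl group. At the saddle point the reacting atoms B4, O8, C3, C2, C6 and C9 form a ring of six atoms, a boat. Within the allyl chain, C2-C6 drops to a single bond and C6-C9 rises to a double bond, while O8-C3 drops to a single bond. In the product, C3 is a stereocentre bearing O8, C2, one hydrogen and the fluorinated chain; B4 bears three oxygens, and C9 is a terminal alkene carbon. Measured from the separated molecules, the two barriers share one level, B3LYP-D3(BJ)/def2-SVP, which also gave geometries and harmonic frequencies; each gas counts as ideal, 1 atm, 298.15 K; in this class two molecules meet at the saddle point. Zero-point energy, thermal enthalpy and entropy all change on the way up; the first two changes, and minus the temperature times the third, make the electronic barrier a free energy of activation. In free energy the barrier of this step reads 23.5 kcal/mol, in electronic energy 6.3 kcal/mol: they differ by the correction, +17.2 kcal/mol. At the saddle point the two partners travel and tumble as one body; the free motion that is lost shows in the entropy term, +16.6 kcal/mol by itself. Counted over 56 of the class's steps, the correction has a median of +17.2 kcal/mol; the middle four fifths reach from +16.3 kcal/mol to +18.2 kcal/mol; the step told here lies inside that range. The rule to carry over: electronic barrier plus 17.2 kcal/mol gives the barrier in free energy, within 1.0 kcal/mol for at least four in five counted steps. For this step the sum is 23.5 kcal/mol, the computed barrier 23.5 kcal/mol: a gap of 0.0 kcal/mol, inside the margin.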